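The ring in which the bonds change is the thing to pin down, and only the structures can show it: `C=C[C:1]#[N+:4][O-:2].O=C(C(F)(F)F)[C:7]1=[CH:8]CCC1>>C=C[C:1]1=[N:4][O:2][C@H:8]2CCC[C@@:7]12C(=O)C(F)(F)F`. At the saddle point the reacting atoms C1, N4, O2, C8 and C7 form a ring of five atoms. C1-C7 and O2-C8 are the two new bonds, C1-N4 goes from a triple to a double bond, and C7-C8 drops to a single bond. The carbonyl group with its trifluoromethyl group sits on C7 and stays outside the ring. The step drawn here, read from left to right, is a 1,3-dipolar cycloaddition of a nitrile oxide to an alkene.

A sceptic asks at once where any barrier for this step comes from. The saddle point and the minima on both sides were optimised at B3LYP-D3(BJ)/def2-SVP, and each of the other levels here is a single point on those geometries. Two questions are open. How high is the barrier at the level of the optimisation? And how far does that number differ at the other levels?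

Unless something else is named, barriers are counted from the separated molecules and given in electronic energy, in the gas phase, at B3LYP-D3(BJ)/def2-SVP. The level of the optimisation gives a barrier that comes to 4.3 kcal/mol in electronic energy above the separated molecules at B3LYP-D3(BJ)/def2-SVP in the gas phase. For the step from end to end, it has a reaction energy that comes to -41.4 kcal/mol in electronic energy between the separate, relaxed molecules of the two sides at B3LYP-D3(BJ)/def2-SVP in the gas phase.

Now exchange the basis set alone and keep the functional. What number belongs to that change? The calculation has a barrier that comes to 8.8 kcal/mol in electronic energy above the separated molecules at B3LYP-D3(BJ)/def2-TZVP//B3LYP-D3(BJ)/def2-SVP in the gas phase. With B3LYP-D3(BJ)/def2-SVP as the reference, B3LYP-D3(BJ)/def2-TZVP//B3LYP-D3(BJ)/def2-SVP gives a barrier, counted from the separated molecules, that is 4.5 kcal/mol higher, in electronic energy in the gas phase. For the step from end to end there stands a reaction energy that comes to -34.7 kcal/mol in electronic energy between the separate, relaxed molecules of the two sides at B3LYP-D3(BJ)/def2-TZVP//B3LYP-D3(BJ)/def2-SVP in the gas phase.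

Next, keep that basis set and exchange the functional. What does the first alternative give on these geometries? Its single point yields a barrier that comes to 12.5 kcal/mol in electronic energy above the separated molecules at M06-2X/def2-TZVP//B3LYP-D3(BJ)/def2-SVP in the gas phase. With B3LYP-D3(BJ)/def2-SVP as the reference, M06-2X/def2-TZVP//B3LYP-D3(BJ)/def2-SVP gives a barrier, counted from the separated molecules, that is 8.2 kcal/mol higher, in electronic energy in the gas phase. The two ends of the step are then separated by a reaction energy that comes to -43.2 kcal/mol in electronic energy between the separate, relaxed molecules of the two sides at M06-2X/def2-TZVP//B3LYP-D3(BJ)/def2-SVP in the gas phase.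

One functional remains to be asked. Its single point yields a barrier that comes to 12.6 kcal/mol in electronic energy above the separated molecules at ωB97X-D/def2-TZVP//B3LYP-D3(BJ)/def2-SVP in the gas phase. With B3LYP-D3(BJ)/def2-SVP as the reference, ωB97X-D/def2-TZVP//B3LYP-D3(BJ)/def2-SVP gives a barrier, counted from the separated molecules, that is 8.3 kcal/mol higher, in electronic energy in the gas phase. The two ends of the step are then separated by a reaction energy that comes to -41.9 kcal/mol in electronic energy between the separate, relaxed molecules of the two sides at ωB97X-D/def2-TZVP//B3LYP-D3(BJ)/def2-SVP in the gas phase.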